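How far along its path does the saddle point of this ring opening lie, and does this step go with the others of its class?

Let us begin at the reactant end of the path, before any bond has started to change, and read the step as drawn: `N#CC[C:6]1=[CH:2][C:8](=O)[C@H:4]1C#N>>N#CC/[C:6]([CH:2]=[C:8]=O)=[CH:4]\C#N`. The step drawn here, read from left to right, is an electrocyclic ring opening of a cyclobutenone to a vinylketene.

Take the reactant atom by atom. Its ring has four members, all carbon: C6, C2, C8 and C4, in that order around the ring. The ring's double bond is C2-C6. C8 is the carbonyl carbon, with its oxygen outside the ring, and it is joined to C2 on one side and to C4 on the other. C4 is the saturated ring carbon, drawn as a stereocentre. It carries one hydrogen and a cyano group, and it is bonded to C6, which closes the ring.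

Now the groups on these atoms. C6 carries a cyanomethyl group, a methylene that bears a cyano group. C2 carries one hydrogen. So the molecule has two cyano groups: one stands directly on C4, and the other is one methylene away from C6. C8 has the oxygen and no other substituent.

Next, the changes. C8-C4 breaks, and it is the one bond lost in this step. No new bond forms between atoms that were apart in the reactant. The other three changes are changes of order within the same carbon framework: C8-C2 rises to a double bond, C6-C4 rises to a double bond, and C2-C6 drops to a single bond.

The product is therefore an open chain. C8 now stands at the end of it, doubly bonded to both C2 and the oxygen, which makes the ketene unit. C2 keeps its hydrogen and links that unit to C6. C6 keeps its cyanomethyl group. C4 keeps its hydrogen and its cyano group, and as the far partner of a double bond it is a stereocentre no longer. The same atoms stand on both sides of the arrow.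

What remains to ask is how much of the change in these bonds has been made at the saddle point.

A bond's progress is the share made of its change in Wiberg bond order from end to end of the path; the energies, electronic, in the gas phase, at B3LYP-D3(BJ)/def2-SVP, count from the minimum at the reactant end of the path. 17.0 kcal/mol up to the saddle point, -9.0 kcal/mol from end to end of the path. At the saddle point C8-C4 measures 2.12 Å (bond order 0.39). The 632 steps of its class, computed alike, have a median of 59% for how far the breaking bond has come at the saddle point, and eight of ten lie between 56% and 63%; here it is 57%: this step lies at the lower edge of that span, within a point of its end. Halved at the median of their reaction energies, -1.5 kcal/mol, these steps show a median of 58% at the saddle points of the half with the lower reaction energies and of 60% in the other half: in this class the bonds have come less far at the saddle points of the steps with the lower reaction energies; this step is of the half with the lower reaction energies. Its class beside two others computed alike, in the order of their median reaction energies; each gives that median and the median of how far the bonds have come at the saddle points: 405 steps of the kind a 1,3-dipolar cycloaddition of a sulfine (a thiocarbonyl oxide) to an alkyne: -57.5 kcal/mol, 30%; 53 steps of the kind a [2+2] cycloaddition of a ketene with an alkene to a cyclobutanone: -28.4 kcal/mol, 41%; this step's own class, 632 steps: -1.5 kcal/mol, 59%. Within 4 points of the median of this step's class: there lie eight of ten or more of its steps, and so much a next step of the class has to allow for; less far the lower that next step's reaction energy. At the more reliable ωB97M-V/def2-TZVP the median reaction energy for the 1,3-dipolar cycloaddition of a sulfine to an alkyne would be about -50 kcal/mol in place of -57.5 kcal/mol.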